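`C1CC[C:3]([C:7]([N:4]2[CH2:5][C@H]3CN(C[C@H]3[CH2:1]2)C(C(c2c[nH]c3c(-n4cnc(C)n4)ncc(c23)OC)=O)=O)=[O:6])=[CH:2]C1`

The part that moves is the C7-N4 axis, where a carbonyl carbon meets the nitrogen of a five-membered ring.

`C1CC[C:3]([C:7]([N:4]2[CH2:5][C@H]3CN(C[C@H]3[CH2:1]2)C(C(c2c[nH]c3c(-n4cnc(C)n4)ncc(c23)OC)=O)=O)=[O:6])=[CH:2]C1`

C7 carries O6 and, through C3, a cyclohexene ring whose alkene is C3-C2. N4 sits between the ring methylenes C5 and C1, and its ring is one half of a fused bicyclic diamine. The other nitrogen of that diamine leads out to a keto-amide and a fused heteroaromatic with methoxy and triazolyl groups. What happens here is a turn around the bond from carbon to nitrogen in a tertiary amide. Start and end are drawn alike, and every atom keeps its partners along the way. A neural network potential named OrbMol v2 produced both energies and geometries.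

The forecaster saw the drawing, the kind of step and a note on the starting form, and no number. It reasoned that C5 and C1 were both ring methylenes, told apart only through the distant keto-amide end, so start and end ought to lie almost level in a near-degenerate swap. The barrier, it thought, came mainly from breaking the donation of the nitrogen lone pair into C7-O6, and a five-membered ring amide held that overlap well, which argued for a fairly high value. Two things pulled the other way: the alkene competed weakly with the nitrogen for the carbonyl, and the cyclohexenyl group crowded the ring methylene away from O6, twisting a little out of plane and lifting the starting form. At the perpendicular saddle that crowding eased and the alkene could conjugate more fully, which helped the top. The forecaster also pictured the nitrogen going pyramidal there, the lone pair ceasing to donate, and C7-N4 stretching almost to a single bond.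

Now the calculation. Gas-phase electronic energy is meant, counted from the starting form. The step climbs over a barrier of 14.2 kcal/mol. The path was traced from one starting conformer. The end lies 1.0 kcal/mol below the start, and the profile gives 15.2 kcal/mol for the reverse step. The guess for the barrier, 15.0 kcal/mol, turned out 0.8 kcal/mol too high.

Follow the ring methylenes first. C5 and C1 trade places: C5 is on the side of O6 at the outset, C1 at the finish. At the top the torsion angle O6-C7-N4-C1 comes to 63°; it is about 160° at the outset and about 0° at the finish, and the torsion O6-C7-N4-C5 goes from about 5° through -60° at the top to about 160°. At the top C5 and C1 straddle the carbonyl plane and lean toward O6.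

Then the axis and its nitrogen. C7-N4 goes from 1.36 Å at the outset to 1.44 Å at the top and to 1.36 Å at the finish. For the axis at the transition state the forecast came to 1.45 Å, 0.01 Å too long. The sum of the three bond angles at N4 moves from 357° through about 335° at the top to 357°.

Now the other side of the carbonyl, where C3 sits directly on C7. A turn about C7-C3 comes with the motion, and at the top the tilt about C7-C3, counted from flat, comes to about 5°; it is about 40° at the outset and about 45° at the finish. At the top C7-C3 comes to 1.49 Å; it is 1.50 Å at the outset and 1.50 Å at the finish, and C7-O6 is 1.22 Å at the outset, 1.21 Å at the top and 1.22 Å at the finish.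

A word on the numbers themselves. OrbMol v2 approximates ωB97M-V/def2-TZVPD. A last note on coverage. Only one of the two ways over the top was followed.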